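Student: How high is the barrier of this step, when one saddle point seems to carry several numbers?

Tutor: The bonds change in a ring of six atoms, which you can trace in the reaction as drawn: `O=C[C:5]([CH:9]=[CH2:1])=[CH2:3].Fc1cccc(C[CH:2]=[O:8])c1>>O=C[C:5]1=[CH:9][CH2:1][O:8][C@H:2](Cc2cccc(F)c2)[CH2:3]1`. Walk round it: C3, C5, C9 and C1 belong to the first molecule, and O8 and C2 to the second. In the first molecule, C5 carries the aldehyde group, the methylene end C3 and the vinyl arm C9-C1. In the second, C2 and O8 are the carbon and oxygen of the aldehyde group, and C2 also carries a methylene group joined to a fluorinated benzene ring. Two bonds form, C3-C2 and C1-O8. C5-C9 rises to a double bond, while C3-C5, C9-C1 and C2-O8 each drop to a single bond. The transition state is endo.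

The step drawn here, read from left to right, is a hetero-Diels-Alder reaction of a diene with a heterodienophile.

Now your question splits in two. What height belongs to each kind of energy? And from which point is that height counted?

Let us fix the reference: the level is ωB97M-V/def2-TZVP//B3LYP-D3(BJ)/def2-SVP in the gas phase, the energies are given in electronic energy and a barrier is counted from the separated molecules, unless something else is named. For this endo saddle point the calculation finds a barrier of 22.0 kcal/mol in electronic energy above the separated molecules at ωB97M-V/def2-TZVP//B3LYP-D3(BJ)/def2-SVP in the gas phase. The next kind of energy brings a barrier of 24.1 kcal/mol in electronic energy with zero-point energy above the separated molecules at ωB97M-V/def2-TZVP//B3LYP-D3(BJ)/def2-SVP in the gas phase.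

Then comes the heat of activation: the heat that must go in at constant pressure to carry the starting molecules up to the transition state. For our step this quantity appears as a barrier of 23.0 kcal/mol in enthalpy above the separated molecules at ωB97M-V/def2-TZVP//B3LYP-D3(BJ)/def2-SVP in the gas phase.

Free energy comes next, with a barrier of 39.0 kcal/mol in free energy (harmonic, 1 atm) above the separated molecules at ωB97M-V/def2-TZVP//B3LYP-D3(BJ)/def2-SVP in the gas phase. A separate treatment of the low modes gives a barrier of 39.2 kcal/mol in free energy (low modes after Grimme, 1 atm) above the separated molecules at ωB97M-V/def2-TZVP//B3LYP-D3(BJ)/def2-SVP in the gas phase. The standard state is the remaining setting, and its change brings a barrier of 37.1 kcal/mol in free energy (harmonic, 1 M) above the separated molecules at ωB97M-V/def2-TZVP//B3LYP-D3(BJ)/def2-SVP in the gas phase. Both changes at once bring a barrier of 37.3 kcal/mol in free energy (low modes after Grimme, 1 M) above the separated molecules at ωB97M-V/def2-TZVP//B3LYP-D3(BJ)/def2-SVP in the gas phase.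

Now the starting point. Must the count begin with the two partners apart? A second zero gives a barrier of 26.9 kcal/mol in electronic energy above the complex of the two partners at ωB97M-V/def2-TZVP//B3LYP-D3(BJ)/def2-SVP in the gas phase. The same zero carries a barrier of 31.2 kcal/mol in free energy (harmonic, 1 atm) above the complex of the two partners at ωB97M-V/def2-TZVP//B3LYP-D3(BJ)/def2-SVP in the gas phase.

How far apart do the two zeros lie?

Counted from the complex of the two partners the barrier in electronic energy at B3LYP-D3(BJ)/def2-SVP in the gas phase is 6.9 kcal/mol higher than counted from the separated molecules. Keep basis-set superposition in mind: with a double-zeta basis, partners that sit close use each other's basis functions, so the complex and the saddle point both come out a few kcal/mol too low relative to the separated molecules.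

Where does the step lead? The path has a reaction energy of -24.3 kcal/mol in electronic energy between the minima at the two ends of the path at B3LYP-D3(BJ)/def2-SVP in the gas phase. The step shows a reaction energy of -25.5 kcal/mol in electronic energy between the minima at the two ends of the path at ωB97M-V/def2-TZVP//B3LYP-D3(BJ)/def2-SVP in the gas phase.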